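Which of the two new bonds has come further by the time this pair of molecules reaches its transition state? The step as drawn is `CC(C)/[CH:6]=[N+:9]1/CCC(=O)[N-:3]1.C[N:5]=[CH2:2]>>CC(C)[C@H:6]1[N:9]2CCC(=O)[N:3]2[N:5](C)[CH2:2]1`. As drawn, from left to right, this step is a 1,3-dipolar cycloaddition of an azomethine imine to an imine. This way round is one of two ways in which these two partners could add; calculation alone does not settle which way such partners take in an experiment.

In the drawing, partner A is `CC(C)/[CH:6]=[N+:9]1/CCC(=O)[N-:3]1`, which bears N3, C6 and N9, and partner B is `[CH2:2]=[N:5]C`, which bears C2 and N5. Partner A holds a five-membered ring. Within it, N3 and N9 are bonded to each other. N3 carries the formal negative charge and is bonded to the carbonyl carbon, while N9 carries the formal positive charge and a double bond to C6, and C6 bears an isopropyl group. In partner B, N5 bears a methyl group and C2 is a methylene end. Two bonds form, C6-C2 and N3-N5. C6-N9 drops to a single bond, and C2-N5 drops to a single bond. The product holds two five-membered rings that share a nitrogen-nitrogen bond.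

How long are the new bonds at the saddle point, and where do they end? The exo transition state has lengths of 1.95 Å for C6-C2 and 2.25 Å for N3-N5 at the transition state, with a single imaginary frequency of 488i cm-1. The product has a C6-C2 distance of 1.56 Å at the product end of the path and an N3-N5 distance of 1.38 Å.

How far has each bond come? Bond orders are Wiberg bond orders in the IAO basis and charges are IAO charges, at B3LYP-D3(BJ)/def2-SVP. At the transition state, C6-C2 is further along than N3-N5. The optimised structure has a C6-C2 bond order of 0.54 at the transition state and an N3-N5 bond order of 0.29. Put as progress, C6-C2 has made 55% of its change in bond order, and N3-N5 has made 28% of its change in bond order. Of the two bonds drawn double in the partners, the same structure has a C6-N9 bond order of 1.23 and a C2-N5 bond order of 1.46. On the path as a whole, the transition state is central, and the two forming bonds have made 42% of their change in bond order on average at the transition state.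

Which partner gives electrons? In the calculation, partner A has given up 0.11 e of charge at the transition state, and partner B has taken up 0.11 e of charge at the transition state. The atom charges include -0.36 e on N3 at the reactant end of the path and -0.26 e on N3 at the transition state.

How high is the climb to this point? Here the level is ωB97M-V/def2-TZVP//B3LYP-D3(BJ)/def2-SVP in the gas phase, energies are told in electronic energy with zero-point energy and a barrier is measured from the separated molecules, save where something else is named. The calculation gives a 19.9 kcal/mol barrier above the separated molecules, in electronic energy with zero-point energy at ωB97M-V/def2-TZVP//B3LYP-D3(BJ)/def2-SVP in the gas phase.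

What does it cost to bend each partner into its shape at the saddle point? The electronic distortion energy of partner B at B3LYP-D3(BJ)/def2-SVP in the gas phase, 13.5 kcal/mol, is smaller than that of partner A, 23.2 kcal/mol. For that bent geometry, the 23.2 kcal/mol of electronic energy to distort partner A, the 13.5 kcal/mol of electronic energy to distort partner B and the electronic interaction energy of -23.9 kcal/mol between them add up to the barrier of 12.8 kcal/mol in electronic energy above the separated molecules at B3LYP-D3(BJ)/def2-SVP in the gas phase.

Where does the step end? Its end point is a reaction energy that comes to -10.7 kcal/mol between the separate, relaxed molecules of the two sides, in electronic energy with zero-point energy at ωB97M-V/def2-TZVP//B3LYP-D3(BJ)/def2-SVP in the gas phase.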